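Question: which bonds change when the azimine and the chloroethyne of this step combine, and what does its barrier come to, here and on a further reaction of its class?

In `C/[N:8]=[N+:9](\C)[N-:6]c1ccccc1F.Cl[C:4]#[CH:3]>>C[N:8]1[N:9](C)[N:6](c2ccccc2F)[CH:3]=[C:4]1Cl`, a methyl group stands on N8, a second methyl group on N9, an ortho-fluorophenyl ring on N6, a chlorine on C4 and a hydrogen on C3. As drawn, from left to right, this step is a 1,3-dipolar cycloaddition of an azimine to an alkyne.

The azimine `C/[N:8]=[N+:9](\C)[N-:6]c1ccccc1F` is an open chain of three nitrogens, with N9 in the middle and N8 and N6 at its ends. N8 is joined to N9 by a double bond, and N9 is joined to N6 by a single bond. Formal charges are drawn on two of the three atoms: plus on N9, minus on N6, and none on N8. The aromatic ring is bonded directly to N6, and its fluorine stands on the ring carbon adjacent to the carbon that bears N6. The chloroethyne `[CH:3]#[C:4]Cl` is a chain of two carbons, C3 and C4, joined by a triple bond, and each of them carries one substituent.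

Two bonds form: N8-C4 and N6-C3. The nitrogen with the methyl group at the end of the chain thereby bonds to the carbon with the chlorine, and the nitrogen with the aromatic ring bonds to the carbon with the hydrogen. N8-N9 drops to a single bond, and C4-C3 drops to a double bond. N9-N6 is drawn as a single bond on both sides. At the saddle point the reacting atoms N8, N9, N6, C3 and C4 form a ring.

The product `C[N:8]1[C:4](Cl)=[CH:3][N:6](c2ccccc2F)[N:9]1C` holds a new ring of five atoms, three nitrogens in a row and two carbons, and it is drawn with no formal charges. N8 and N6 now each bear a carbon of the former alkyne, and C4 and C3 each bear a nitrogen beside their chlorine and hydrogen.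

In this class two molecules meet at the saddle point; level, geometries and harmonic frequencies: B3LYP-D3(BJ)/def2-SVP; ideal gases, 298.15 K, 1 atm each; barriers count from the separated molecules. From electronic to Gibbs free energy a barrier adds three changes: zero-point energy, thermal enthalpy, and entropy times minus the temperature. In electronic energy 15.4 kcal/mol, in free energy 27.5 kcal/mol: this reaction's correction comes to +12.1 kcal/mol. Two molecules become one unit at the saddle point, so free motion turns into vibration: the entropy term alone comes to +12.1 kcal/mol. Over 338 counted reactions of the class: a median of +13.7 kcal/mol, +12.1 kcal/mol to +14.7 kcal/mol for four in five; here it lies at the lower end of that range. Among these reactions a correction of +13.7 kcal/mol brought the electronic barrier to the one in free energy, within a margin of 1.6 kcal/mol, in at least four cases in five. Here: 29.1 kcal/mol by the sum, 27.5 kcal/mol by the calculation: 1.6 kcal/mol apart, inside the margin.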